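The ring of atoms in which the bonds change has five members at the saddle point, and the reaction as drawn shows where they come from: `COC(=O)[N:3]=[N+:8]=[N-:7].CC[CH:1]=[C:2](C)C>>CC[C@H:1]1[N:3](C(=O)OC)[N:8]=[N:7][C:2]1(C)C`. As drawn, from left to right, this step is a 1,3-dipolar cycloaddition of an azide to an alkene.

Which atoms carry what? In the azide `COC(=O)[N:3]=[N+:8]=[N-:7]`, N3 bears the methoxycarbonyl group and is joined to N8, and N8 is joined to the terminal N7. In the alkene `CC[CH:1]=[C:2](C)C`, C1 carries an ethyl group and a hydrogen, while C2 carries two methyl groups.

Which bonds must change? Two bonds form, N3-C1 and N7-C2. C1-C2 drops to a single bond, and N3-N8 drops to a single bond. The product `CC[C@H]1N(C(=O)OC)N=NC1(C)C` is drawn as a five-membered ring.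

Where do the geometries come from? The saddle point and the minima on both sides were optimised at B3LYP-D3(BJ)/def2-SVP, in the gas phase. Each other level is a single point on those geometries.

How high is the barrier at the geometry's own level? Energies are given in electronic energy at B3LYP-D3(BJ)/def2-SVP in the gas phase and a barrier is counted from the separated molecules, unless something else is named. The calculation gives this step a 12.6 kcal/mol barrier above the separated molecules, in electronic energy at B3LYP-D3(BJ)/def2-SVP in the gas phase.

What do the other levels give for this saddle point? The first single point yields a 19.7 kcal/mol barrier above the separated molecules, in electronic energy at B3LYP/6-31G(d)//B3LYP-D3(BJ)/def2-SVP in the gas phase. With the geometry's own functional on another basis set, the step has a 17.2 kcal/mol barrier above the separated molecules, in electronic energy at B3LYP-D3(BJ)/def2-TZVP//B3LYP-D3(BJ)/def2-SVP in the gas phase. Another functional on the geometry's own basis set delivers a 13.2 kcal/mol barrier above the separated molecules, in electronic energy at PBE0-D3(BJ)/def2-SVP//B3LYP-D3(BJ)/def2-SVP in the gas phase. A second change of functional on that basis set brings a 17.6 kcal/mol barrier above the separated molecules, in electronic energy at ωB97X-D/def2-SVP//B3LYP-D3(BJ)/def2-SVP in the gas phase.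

What lies between the two sides of the step? At the geometry's own level the calculation arrives at a -31.1 kcal/mol reaction energy between the separate, relaxed molecules of the two sides, in electronic energy at B3LYP-D3(BJ)/def2-SVP in the gas phase. The first single point yields a -22.7 kcal/mol reaction energy between the separate, relaxed molecules of the two sides, in electronic energy at B3LYP/6-31G(d)//B3LYP-D3(BJ)/def2-SVP in the gas phase. The other basis set brings a -23.8 kcal/mol reaction energy between the separate, relaxed molecules of the two sides, in electronic energy at B3LYP-D3(BJ)/def2-TZVP//B3LYP-D3(BJ)/def2-SVP in the gas phase. The next functional delivers a -38.2 kcal/mol reaction energy between the separate, relaxed molecules of the two sides, in electronic energy at PBE0-D3(BJ)/def2-SVP//B3LYP-D3(BJ)/def2-SVP in the gas phase. The remaining level gives a -38.0 kcal/mol reaction energy between the separate, relaxed molecules of the two sides, in electronic energy at ωB97X-D/def2-SVP//B3LYP-D3(BJ)/def2-SVP in the gas phase.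

How far does each barrier stand from the one at the geometry's own level? The levels come in the same order as before. For the first single point, with B3LYP-D3(BJ)/def2-SVP as the reference, B3LYP/6-31G(d)//B3LYP-D3(BJ)/def2-SVP gives a barrier, counted from the separated molecules, that is 7.1 kcal/mol higher, in electronic energy in the gas phase. On the other basis set, with B3LYP-D3(BJ)/def2-SVP as the reference, B3LYP-D3(BJ)/def2-TZVP//B3LYP-D3(BJ)/def2-SVP gives a barrier, counted from the separated molecules, that is 4.6 kcal/mol higher, in electronic energy in the gas phase. Turning to the next functional, with B3LYP-D3(BJ)/def2-SVP as the reference, PBE0-D3(BJ)/def2-SVP//B3LYP-D3(BJ)/def2-SVP moves the barrier, counted from the separated molecules, by no more than 0.6 kcal/mol, in electronic energy in the gas phase: the two values count as about the same. For the remaining level, with B3LYP-D3(BJ)/def2-SVP as the reference, ωB97X-D/def2-SVP//B3LYP-D3(BJ)/def2-SVP gives a barrier, counted from the separated molecules, that is 5.0 kcal/mol higher, in electronic energy in the gas phase. Outside that comparison, ωB97M-V/def2-TZVP, which benchmarks usually find more accurate, gives this step a barrier of 20.2 kcal/mol and a reaction energy of -34.1 kcal/mol on the same geometries.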